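`C[C:3](C[C:2](O)=[O:4])=[C:7](N)N`

Four atoms carry the whole change in this step: C3, C2, O4 and C7, which at the saddle point form a ring of four reacting atoms. In the reactant `C[C:3](C[C:2](O)=[O:4])=[C:7](N)N`, C3 bears a methyl group and is doubly bonded to C7, the carbon that holds the two amino groups. A methylene group links C3 to C2, the carbon of the carboxylic acid group, and O4 is the oxygen doubly bonded to C2. The product `C[C:3]12C[C:2]1(O)[O:4][C:7]2(N)N` keeps every atom and adds two bonds. C2-C3 forms, which closes a three-membered carbon ring through the methylene group. C7-O4 forms, which closes a four-membered ring containing the oxygen. The two rings share the bond C2-C3. To make room for the new bonds, C7-C3 drops to a single bond, and C2-O4 drops to a single bond as well. In the product C2 still carries its hydroxyl group and C7 still carries both amino groups.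

The drawn structures give the bonds but no energies. How high is the saddle point above the reactant minimum? How does that height respond when the same structures are evaluated at another level? An answer needs a convention: barriers are counted from the minimum at the reactant end of the path; unless something else is named they are given in electronic energy, in the gas phase, at B3LYP-D3(BJ)/def2-SVP. The saddle point and the minima on both sides were optimised at that level, and every other level enters as a single point on those structures.

At the level of the geometries the calculation gives a barrier of 57.1 kcal/mol in electronic energy above the minimum at the reactant end of the path at B3LYP-D3(BJ)/def2-SVP in the gas phase. The energy between the end points comes out as a reaction energy of 50.6 kcal/mol in electronic energy between the minima at the two ends of the path at B3LYP-D3(BJ)/def2-SVP in the gas phase.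

The next level in line carries the same name apart from the dispersion term. Here the calculation gives a barrier of 57.4 kcal/mol in electronic energy above the minimum at the reactant end of the path at B3LYP/def2-SVP//B3LYP-D3(BJ)/def2-SVP in the gas phase. As for the shift, set against B3LYP-D3(BJ)/def2-SVP, B3LYP/def2-SVP//B3LYP-D3(BJ)/def2-SVP moves the barrier, counted from the minimum at the reactant end of the path, by 0.3 kcal/mol, which counts as about the same, both in electronic energy in the gas phase. For the product side the calculation gives a reaction energy of 50.3 kcal/mol in electronic energy between the minima at the two ends of the path at B3LYP/def2-SVP//B3LYP-D3(BJ)/def2-SVP in the gas phase.

The remaining level differs in both parts of its name. What does it give for the two quantities? For the end points the calculation yields a reaction energy of 45.1 kcal/mol in electronic energy between the minima at the two ends of the path at M06-2X/def2-TZVP//B3LYP-D3(BJ)/def2-SVP in the gas phase. For the climb to the saddle point it yields a barrier of 56.1 kcal/mol in electronic energy above the minimum at the reactant end of the path at M06-2X/def2-TZVP//B3LYP-D3(BJ)/def2-SVP in the gas phase.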